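The groups at the reacting atoms can be read straight off the drawing: `CS(=O)(=O)[C:7](C)=[CH2:1].FC(F)(F)[C:5](=[O:10])[O:6][OH:8]>>CS(=O)(=O)[C@@:7]1(C)[CH2:1][O:8]1.FC(F)(F)[C:5]([OH:10])=[O:6]`. The step drawn here, read from left to right, is an epoxidation of an alkene by a peracid (the Prilezhaev reaction).

All the substituents of the alkene stand on one carbon. C7 bears a methyl group and a methylsulfonyl group, and it is double-bonded to C1. C1 is a bare methylene end with two hydrogens and no other substituent. The other molecule is trifluoroperacetic acid. Its carbonyl carbon, C5, bears a trifluoromethyl group, a double bond to O10 and a single bond to O6. O6 is joined to O8, and O8 carries the hydrogen H8.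

Three bonds form and two break. On the alkene, C1-C7 drops to a single bond. O8 becomes bonded to both alkene carbons: C1-O8 forms and C7-O8 forms. On the peracid, O8-O6 breaks and O8-H8 breaks. H8 passes to the carbonyl oxygen of the same molecule, where H8-O10 forms. Around C5, C5-O10 drops to a single bond and O6-C5 rises to a double bond. The two oxygens on C5 thus trade roles: O10 was the carbonyl oxygen and now bears the hydrogen, and O6 was the peroxide oxygen and is now the carbonyl oxygen.

New in the products are a three-membered ring of C1, C7 and O8 in the epoxide `C[C@:7]1(S(C)(=O)=O)[CH2:1][O:8]1`, where C7 is now a stereocentre drawn with one configuration, and the carboxylic acid group of trifluoroacetic acid `O=C(O)C(F)(F)F`.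

Geometries from B3LYP-D3(BJ)/def2-SVP; on them electronic energies in the gas phase, barriers from the separated molecules. Between B3LYP/def2-SVP and B3LYP-D3(BJ)/def2-SVP this step's barrier moves by -5.5 kcal/mol: from 13.7 kcal/mol to 8.2 kcal/mol. In its class, 176 steps computed alike, the same change comes to -4.4 kcal/mol in the median and to between -5.4 kcal/mol and -3.5 kcal/mol in eight of ten: this step lies under the lower end of that span. Add the class's median to a barrier at B3LYP/def2-SVP: in eight of ten or more of these steps the sum lay within 1.0 kcal/mol of the barrier at B3LYP-D3(BJ)/def2-SVP; on a next step of the class allow for as much. This step's own sum, 9.3 kcal/mol, misses its barrier at B3LYP-D3(BJ)/def2-SVP by 1.1 kcal/mol: more than the allowance; with nothing added the two barriers lie 5.5 kcal/mol apart; this step is itself among the 176 steps counted.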